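Start with the six-membered ring `C[C:9]1=[C:8](C(F)(F)F)[CH2:4][N:5]=[N:6][CH2:1]1` and read what stands on it. C8 carries the trifluoromethyl group, C9 carries the methyl group, and these two carbons share the carbon-carbon double bond of the ring. Next to them sit two methylene carbons: C4 on C8 and C1 on C9. Each methylene is bonded to one nitrogen, C4 to N5 and C1 to N6, and the two nitrogens share a double bond.

What does the step do with all this? Here it is as drawn: `C[C:9]1=[C:8](C(F)(F)F)[CH2:4][N:5]=[N:6][CH2:1]1>>C[C:9]([C:8](C(F)(F)F)=[CH2:4])=[CH2:1].[N:5]#[N:6]`.

As drawn, from left to right, this step is a retro-Diels-Alder loss of dinitrogen from a 3,6-dihydropyridazine to a diene.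

Which bonds change? You can read them off. C4-N5 and C1-N6 break, so the two nitrogens leave as one molecule, and N5-N6 rises to a triple bond. C4-C8 and C9-C1 each rise to a double bond, and C8-C9 drops to a single bond.

The saddle point of this step and the minima on both sides were optimised at B3LYP-D3(BJ)/def2-SVP, and that is the geometry's own level. Every other level you meet below is a single point on those geometries.

That leaves two questions for you. What does going to another level do to the barrier? And how high is the barrier at each level?

Let us fix the convention before any energy appears: the level is B3LYP-D3(BJ)/def2-SVP in the gas phase and the energies are given in electronic energy, unless something else is named; a barrier is counted from the reactant at its lowest located minimum.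

Take the shifts one level at a time, in the order of their names. We open with the change of basis set and dispersion term together: in electronic energy in the gas phase, the change from B3LYP-D3(BJ)/def2-SVP to B3LYP/6-31G(d)//B3LYP-D3(BJ)/def2-SVP moves the barrier, counted from the reactant at its lowest located minimum, by 0.6 kcal/mol, which counts as about the same. What about the dispersion term alone? At B3LYP-D3(BJ)/def2-SVP, in electronic energy, the D3(BJ) dispersion term moves the barrier, counted from the reactant at its lowest located minimum, by 0.2 kcal/mol, which counts as about the same. Now turn to the remaining two levels. In electronic energy in the gas phase, the change from B3LYP-D3(BJ)/def2-SVP to ωB97X-D/def2-SVP//B3LYP-D3(BJ)/def2-SVP raises the barrier, counted from the reactant at its lowest located minimum, by 5.8 kcal/mol. And the last one? In electronic energy in the gas phase, the change from B3LYP-D3(BJ)/def2-SVP to ωB97X-D/6-311+G(d,p)//B3LYP-D3(BJ)/def2-SVP raises the barrier, counted from the reactant at its lowest located minimum, by 4.0 kcal/mol.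

How high does the barrier itself stand? The geometry's own level opens the series with a 10.7 kcal/mol barrier in electronic energy above the reactant at its lowest located minimum at B3LYP-D3(BJ)/def2-SVP in the gas phase. Then comes a 10.1 kcal/mol barrier in electronic energy above the reactant at its lowest located minimum at B3LYP/6-31G(d)//B3LYP-D3(BJ)/def2-SVP in the gas phase. Next in the series stands a 10.9 kcal/mol barrier in electronic energy above the reactant at its lowest located minimum at B3LYP/def2-SVP//B3LYP-D3(BJ)/def2-SVP in the gas phase. The calculation then arrives at a 16.5 kcal/mol barrier in electronic energy above the reactant at its lowest located minimum at ωB97X-D/def2-SVP//B3LYP-D3(BJ)/def2-SVP in the gas phase. The series closes with a 14.6 kcal/mol barrier in electronic energy above the reactant at its lowest located minimum at ωB97X-D/6-311+G(d,p)//B3LYP-D3(BJ)/def2-SVP in the gas phase.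

Now look at the two ends of the step, the ring `CC1=C(C(F)(F)F)CN=NC1` on one side and the separate molecules `C=C(C)C(=C)C(F)(F)F` and `N#N` on the other. How far apart do the two sides lie? The geometry's own level opens again, with a -29.7 kcal/mol reaction energy in electronic energy between the separate, relaxed molecules of the two sides at B3LYP-D3(BJ)/def2-SVP in the gas phase. Then you have a -32.3 kcal/mol reaction energy in electronic energy between the separate, relaxed molecules of the two sides at B3LYP/6-31G(d)//B3LYP-D3(BJ)/def2-SVP in the gas phase. Next comes a -33.4 kcal/mol reaction energy in electronic energy between the separate, relaxed molecules of the two sides at B3LYP/def2-SVP//B3LYP-D3(BJ)/def2-SVP in the gas phase. After that stands a -27.1 kcal/mol reaction energy in electronic energy between the separate, relaxed molecules of the two sides at ωB97X-D/def2-SVP//B3LYP-D3(BJ)/def2-SVP in the gas phase. The series ends with a -31.8 kcal/mol reaction energy in electronic energy between the separate, relaxed molecules of the two sides at ωB97X-D/6-311+G(d,p)//B3LYP-D3(BJ)/def2-SVP in the gas phase.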